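The ring of `CCC[c:2]1[n:9][n:6][n:3](C)[n:4]1` carries a propyl group on C2 and a methyl group on N3. Its partner `C[n:3]1[n:6][n:9][c:2](-c2ccc(C#N)cc2)[n:4]1` carries the same methyl group on N3 and a 4-cyanophenyl group on C2. Drawn for the propyl member, the step is `CCC[c:2]1[n:9][n:6][n:3](C)[n:4]1>>CCC[C:2]#[N+:4][N-:3]C.[N:9]#[N:6]`. C2-N9 and N3-N6 break, N6 and N9 leave as dinitrogen, and C2, N4 and N3 stay joined as an open chain. The two members differ only in the group on C2, an atom that loses a bond in this step.

From the structures one would expect the group on C2 to act mainly through the open chain that forms. The forecaster reasoned that anything stabilizing that chain should lower the barrier. An aryl ring would conjugate with the forming carbon-nitrogen triple bond and would spread the charge on the chain. A para cyano group was thought to help the ring take up negative charge. The propyl group would offer a much weaker stabilization. The forecaster expected the 4-cyanophenyl member to have the clearly lower barrier and guessed a definite size for the gap.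

Barriers are counted from the minimum at the reactant end of the path; unless something else is named they are given in electronic energy, in the gas phase, at ωB97M-V/def2-TZVP//B3LYP-D3(BJ)/def2-SVP. The blind forecast that the 4-cyanophenyl member would have the lower barrier does not hold: the barrier in electronic energy above the minimum at the reactant end of the path at ωB97M-V/def2-TZVP//B3LYP-D3(BJ)/def2-SVP in the gas phase for the 4-cyanophenyl member, 52.6 kcal/mol, is higher than that for the propyl member, 50.7 kcal/mol. The barrier in electronic energy above the minimum at the reactant end of the path at ωB97M-V/def2-TZVP//B3LYP-D3(BJ)/def2-SVP in the gas phase of the 4-cyanophenyl member lies 1.9 kcal/mol above that of the propyl member. On the size of that gap, the blind forecast of 4.0 kcal/mol for the gap by which the 4-cyanophenyl member would lie below the other, both barriers taken in electronic energy above the minimum at the reactant end of the path at ωB97M-V/def2-TZVP//B3LYP-D3(BJ)/def2-SVP in the gas phase, came out 5.9 kcal/mol too large.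

The next question concerns the two saddle points themselves. The charges are IAO charges and the bond orders are of Wiberg's kind, in the IAO basis, at B3LYP-D3(BJ)/def2-SVP. The transition state is late in both members. The varied group stands on C2. The bonds to ask about now are C2-N9, which ends at that atom, and then N3-N6, with the atoms around them. The two members are about the same in the mean share of their change in bond order that the two breaking bonds have made, the charge on C2, the charge on N3 and the synchronicity, all at the transition state.

N6 and N9 are the atoms that leave as dinitrogen, and their charges come next. The charge on N6 at the transition state of the propyl member, -0.06 e, is more negative than that at the transition state of the 4-cyanophenyl member, -0.03 e. At N9 the propyl member shows -0.07 e on N9 at the transition state of the propyl member, and the 4-cyanophenyl member shows -0.05 e on N9 at the transition state of the 4-cyanophenyl member.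

Each step ends with dinitrogen and the open chain, and the reaction energy in electronic energy between the minima at the two ends of the path at ωB97M-V/def2-TZVP//B3LYP-D3(BJ)/def2-SVP in the gas phase for the propyl member, 25.8 kcal/mol, is lower than that for the 4-cyanophenyl member, 28.7 kcal/mol.

One further view of the two barriers comes from the method that supplied the geometries. The propyl member has a barrier of 43.9 kcal/mol in electronic energy above the minimum at the reactant end of the path at B3LYP-D3(BJ)/def2-SVP in the gas phase for the propyl member. The 4-cyanophenyl member has a barrier of 44.2 kcal/mol in electronic energy above the minimum at the reactant end of the path at B3LYP-D3(BJ)/def2-SVP in the gas phase for the 4-cyanophenyl member.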